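What is the barrier of the step `CC(C)(C)O[C:8]1=[C:2](C)[CH2:6][S@:9](=O)[O:7][CH2:5]1>>CC(C)(C)O[C:8]([C:2](C)=[CH2:6])=[CH2:5].O=[S:9]=[O:7]`, and what does the quoted value depend on?

The ring as drawn has six atoms. A tert-butoxy group sits on C8 and a methyl group on C2, the two ends of the ring double bond C2-C8. C5 is a methylene group between C8 and O7, and C6 is a methylene group between C2 and S9, which also carries an oxygen outside the ring. C5-O7 and C6-S9 break. C2-C8 drops to a single bond, while C6-C2, C8-C5 and O7-S9 each rise to a double bond. As drawn, from left to right, this step is a retro-hetero-Diels-Alder loss of sulfur dioxide from a sultine to a diene.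

From the structures one might expect the tert-butoxy group to ease the stretching of C5-O7, but this is probably mistaken, since in the ring it donates to C2 and not to C5. On that premise, the methyl group on C2 should give a weaker push of the same kind at C6. The forecaster reasoned that both groups would lower the barrier. It reasoned that the ring bonds would be weak, the carbon-sulfur bond above all. The groups on adjacent internal carbons of the diene should twist it and cost some conjugation. Opening the ring should therefore cost energy.

Barriers are counted from the reactant at its lowest located minimum; unless something else is named they are given in electronic energy, in the gas phase, at ωB97M-V/def2-TZVP//B3LYP-D3(BJ)/def2-SVP. The calculation finds a barrier of 25.4 kcal/mol in electronic energy above the reactant at its lowest located minimum at ωB97M-V/def2-TZVP//B3LYP-D3(BJ)/def2-SVP in the gas phase. For the height of the climb, the blind forecast of 23.0 kcal/mol for the barrier in electronic energy above the reactant at its lowest located minimum at ωB97M-V/def2-TZVP//B3LYP-D3(BJ)/def2-SVP in the gas phase came out 2.4 kcal/mol too low.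

Zero-point energy enters next, with a barrier of 23.4 kcal/mol in electronic energy with zero-point energy above the reactant at its lowest located minimum at ωB97M-V/def2-TZVP//B3LYP-D3(BJ)/def2-SVP in the gas phase. Enthalpy brings a barrier of 23.6 kcal/mol in enthalpy above the reactant at its lowest located minimum at ωB97M-V/def2-TZVP//B3LYP-D3(BJ)/def2-SVP in the gas phase. Free energy comes to a barrier of 22.8 kcal/mol in free energy (harmonic, 1 atm) above the reactant at its lowest located minimum at ωB97M-V/def2-TZVP//B3LYP-D3(BJ)/def2-SVP in the gas phase. The treatment of the low modes gives a barrier of 23.0 kcal/mol in free energy (low modes after Grimme, 1 atm) above the reactant at its lowest located minimum at ωB97M-V/def2-TZVP//B3LYP-D3(BJ)/def2-SVP in the gas phase. The standard state of a free energy for a dissolved species is the reference concentration at which that free energy is quoted. The harmonic treatment then stands at a barrier of 22.8 kcal/mol in free energy (harmonic, 1 M) above the reactant at its lowest located minimum at ωB97M-V/def2-TZVP//B3LYP-D3(BJ)/def2-SVP in the gas phase. The low-mode treatment stands at a barrier of 23.0 kcal/mol in free energy (low modes after Grimme, 1 M) above the reactant at its lowest located minimum at ωB97M-V/def2-TZVP//B3LYP-D3(BJ)/def2-SVP in the gas phase.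

The level of theory is the other variable. On the geometries optimised at B3LYP-D3(BJ)/def2-SVP, the saddle point's and those of the minima on both sides, the barrier in electronic energy above the reactant at its lowest located minimum in the gas phase comes to 22.2 kcal/mol at B3LYP-D3(BJ)/def2-SVP, 28.3 kcal/mol at M06-2X/6-311+G(d,p), 27.4 kcal/mol at PBE0-D3(BJ)/def2-SVP, 24.5 kcal/mol at ωB97X-D/def2-TZVP and 25.4 kcal/mol at ωB97M-V/def2-TZVP. Taking the shifts one at a time, set against B3LYP-D3(BJ)/def2-SVP, M06-2X/6-311+G(d,p)//B3LYP-D3(BJ)/def2-SVP raises the barrier, counted from the reactant at its lowest located minimum, by 6.1 kcal/mol, both in electronic energy in the gas phase. Next, set against B3LYP-D3(BJ)/def2-SVP, PBE0-D3(BJ)/def2-SVP//B3LYP-D3(BJ)/def2-SVP raises the barrier, counted from the reactant at its lowest located minimum, by 5.2 kcal/mol, both in electronic energy in the gas phase. In the same comparison, set against B3LYP-D3(BJ)/def2-SVP, ωB97X-D/def2-TZVP//B3LYP-D3(BJ)/def2-SVP raises the barrier, counted from the reactant at its lowest located minimum, by 2.3 kcal/mol, both in electronic energy in the gas phase.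

The step ends in the diene and sulfur dioxide. The path closes with a reaction energy of 5.1 kcal/mol in electronic energy between the minima at the two ends of the path at ωB97M-V/def2-TZVP//B3LYP-D3(BJ)/def2-SVP in the gas phase. The geometry's own level gives a reaction energy of 7.8 kcal/mol in electronic energy between the minima at the two ends of the path at B3LYP-D3(BJ)/def2-SVP in the gas phase. The separate molecules come to a reaction energy of 10.5 kcal/mol in electronic energy between the separate, relaxed molecules of the two sides at ωB97M-V/def2-TZVP//B3LYP-D3(BJ)/def2-SVP in the gas phase. The blind forecast of 9.0 kcal/mol for the reaction energy in electronic energy between the separate, relaxed molecules of the two sides at ωB97M-V/def2-TZVP//B3LYP-D3(BJ)/def2-SVP in the gas phase came out 1.5 kcal/mol too low, which counts as a hit.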